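`CO/[CH:2]=[CH:3]/[CH:4]=[CH2:8].C[C:9]([N+](=O)[O-])=[CH2:7]>>CO[C@H:2]1[CH:3]=[CH:4][CH2:8][CH2:7][C@:9]1(C)[N+](=O)[O-]`

`C/[CH:2]=[CH:3]/[CH:4]=[CH2:8].C[C:9]([N+](=O)[O-])=[CH2:7]>>C[C@@H:2]1[CH:3]=[CH:4][CH2:8][CH2:7][C@@:9]1(C)[N+](=O)[O-]`

Read from left to right, both reactions drawn here are of one class: each is a Diels-Alder reaction.

One swap separates the two drawings: C2 carries a methoxy group in the methoxy member and a methyl group in the methyl member. Everything else in the two reactions is identical. Note to self: C2 is an end carbon of the diene and takes on a new bond, which puts the changed group directly on a reacting atom. In the methoxy member, that group is attached through its oxygen. The diene is a chain of four carbons, C2, C3, C4 and C8, with C8 as the unsubstituted methylene end. Its partner is the same alkene in both members: C7 is a methylene end, double-bonded to C9, and C9 carries a methyl group and a nitro group. Two bonds form, C8-C7 and C2-C9, and none is drawn as breaking. In the same step, C3-C2, C8-C4 and C7-C9 each drop to a single bond, and C4-C3 rises to a double bond. Each product is a six-membered carbon ring with one double bond, C4-C3. C2 and C9 are ring neighbours: C2 holds the changed group, and C9 holds the methyl and nitro groups.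

Each structure is the one optimised in the gas phase, with the solvent model added by a single-point calculation; a barrier means, for both members, the height above the separated molecules; the barriers are given in electronic energy, all of them at B3LYP-D3(BJ)/def2-SVP; two barriers that lie 1.0 kcal/mol or less apart count as too close to call.

For the methoxy member the barrier in the gas phase is 4.0 kcal/mol, for the methyl member it is 6.9 kcal/mol: the two lie 2.9 kcal/mol apart, and the methoxy member has the lower barrier.

The barriers in a conductor-like polarizable continuum model of toluene are 4.4 kcal/mol for the methoxy member and 6.8 kcal/mol for the methyl member; between the two lies a gap of 2.4 kcal/mol, the methoxy member being the lower.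

Going from the gas phase to the conductor-like model of toluene, the barrier of the methoxy member moves by +0.4 kcal/mol, that of the methyl member by -0.1 kcal/mol; the methyl member's barrier less the methoxy member's makes a gap of +2.9 kcal/mol before the change and of +2.4 kcal/mol after, a move of 0.5 kcal/mol.

Across 3,493 counted pairs of 3,736 reactions in this class, the sizes of the moves have these medians: 0.4 kcal/mol for a barrier, 0.2 kcal/mol for a gap; for eight of ten gaps the move is 0.5 kcal/mol or less; among the 2,041 pairs with a called gap in the gas phase the order is the same in the conductor-like model of toluene for 1,891, the other way round for none and too close to call for 150; this pair is among those counted.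

When a further pair of the class is taken up, the gap in the conductor-like model of toluene is usually found within 0.5 kcal/mol of the gap in the gas phase; against a gap's 0.2 kcal/mol, a barrier's own median move is 0.4 kcal/mol: twice as much or more; what is counted is what the change of medium does to a pair's gap, not the error of the continuum model.

For this pair the gap's move is 0.5 kcal/mol: within the 0.5 kcal/mol that covers eight cases of ten; the methoxy member has the lower barrier in the gas phase and in the conductor-like model of toluene alike: the order holds.

How often such an estimate holds was counted on some computed cases of the class; for further cases it may hold less often.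

B3LYP-D3(BJ)/def2-SVP puts the gas-phase barriers too low: on the same geometries ωB97M-V/def2-TZVP gives 13.6 kcal/mol for the methoxy member and 15.3 kcal/mol for the methyl member.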